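Which bonds have to be made and broken, and between which labelled atoms, in `CC(C)(C)C=[C:4]=[O:1].C[C:2](Cl)=[C:9]=O>>CC(C)(C)/C=[C:4]1\[O:1][C:9](=O)[C@@:2]1(C)Cl`?

As drawn, from left to right, this step is a [2+2] cycloaddition of two ketenes to a 4-alkylidene beta-lactone (the diketene type).

Which bonds are new on the product side? Two bonds form: C2-C4 and C9-O1. Each joins an atom of one ketene to an atom of the other.

Which bonds are gone? No bond is lost outright. C2-C9 drops to a single bond, and C4-O1 drops to a single bond.

What does each molecule bring to the new bonds? The molecule `CC(C)(C)C=[C:4]=[O:1]` is tert-butylketene. Its reacting pair is C4 and O1, the central carbon of the ketene and its terminal oxygen. The molecule `C[C:2](Cl)=[C:9]=O` is a ketene whose reacting pair is C2 and C9, its substituted end carbon and its central carbon. One partner reacts across a carbon-oxygen double bond, and the other across a carbon-carbon double bond.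

What stands on the product side? The single molecule `CC(C)(C)/C=C1\OC(=O)[C@@]1(C)Cl` contains a four-membered ring with one oxygen atom in it.

What sits at the reacting atoms? C2 carries the chlorine and the methyl group, and it is drawn as a stereocentre of one configuration. The double bond at C4 is drawn with the tert-butyl group on the side of O1.

The class is one in which two molecules become one; the level is B3LYP-D3(BJ)/def2-SVP in the gas phase, for geometries and harmonic frequencies too; the two reaction energies told here are taken between the separate, relaxed molecules of the two sides, as the product side's energy less the reactant side's. This step's reaction energy: -34.4 kcal/mol in electronic energy, -30.6 kcal/mol with zero-point energy; the correction is +3.8 kcal/mol. The correction is a change in zero-point energy, the energy that every vibration keeps even at absolute zero: two molecules end as one, so free motion has turned into further vibrations, and the product side holds more zero-point energy. Leaving the class aside and counting all 22,029 computed steps in which two molecules become one, none larger than 28 non-hydrogen atoms, the correction has a median of +4.5 kcal/mol, and four in five lie between +3.4 kcal/mol and +5.6 kcal/mol; for a similar step of a class not counted here: add 4.5 kcal/mol to its electronic reaction energy; margin 1.1 kcal/mol. That count is mostly of cycloadditions, though, and a whole class of any kind can lie outside its margin. Narrowed to this class (134 counted steps) the median correction is +4.1 kcal/mol and four in five fall between +3.8 kcal/mol and +4.7 kcal/mol; the step told here stands at the lower end of that range. Knowing the class sharpens the estimate: add 4.1 kcal/mol to the electronic reaction energy of a further step to reach the one with zero-point energy, margin 0.6 kcal/mol, as far as that range reaches from the median; it is the correction's spread that the margin measures: how accurate the reaction energy is at this level is another matter. Here the rule by the count of molecules yields -29.9 kcal/mol and the calculation -30.6 kcal/mol: a gap of 0.7 kcal/mol, inside that rule's margin of 1.1 kcal/mol. By the class's rule the estimate is -34.4 kcal/mol plus 4.1 kcal/mol, or -30.3 kcal/mol: a gap of 0.3 kcal/mol to the computed -30.6 kcal/mol, inside that rule's margin of 0.6 kcal/mol; the nearer estimate is the class's.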